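`C[C@H:5]([CH:8]=O)[CH2:9][OH:7]`

The forecaster pictured the hydroxyl hydrogen H7 and the formyl hydrogen H8 being handed to each other around a closed loop. The drawn structures supply the frame for that thought. The reactant `C[C@H:5]([CH:8]=O)[CH2:9][OH:7]` carries a formyl group on C5, with C8 as its carbon and H8 as its hydrogen, and a hydroxymethyl group on the same carbon, made up of C9, O7 and H7. The products are `C[CH:5]=[C:8]=O`, `[CH2:9]=[O:7]` and `[H][H]`. The atoms H8, C8, C5, C9, O7 and H7 close a ring of six. Within that ring C8-H8 breaks, C5-C9 breaks and O7-H7 breaks, while H7-H8 forms. C5-C8 rises to a double bond and C9-O7 rises to a double bond.

The forecaster reasoned that three strong single bonds would have to be given up for one new single bond. It reasoned that the new double bonds of the two carbonyl fragments could not repay that cost. The forecaster thought that the two hydrogens should differ in character, the one on carbon hydridic and the one on oxygen protic, and that this should give the transfer some polar help. The barrier was therefore expected to lie above that of an ordinary fragmentation through such a ring. The forecaster expected it to fall in the range of other losses of molecular hydrogen in a single event. For the geometry, the forecaster expected C5-C9 to be stretched but not yet separated. It expected H7-H8 to be longer than in free hydrogen, with real bonding already present. The forecaster judged that a stretched carbon-carbon bond weighed against an incomplete hydrogen-hydrogen bond should give a geometry intermediate between the two ends.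

Now the calculation. The saddle point has lengths of 0.89 Å for H7-H8 and 1.72 Å for C8-H8 and 2.09 Å for C5-C9 and 1.42 Å for O7-H7 at the transition state. For reference, the path starts from a C5-C9 distance of 1.55 Å at the reactant end of the path and ends at an H7-H8 distance of 0.76 Å at the product end of the path. On the terms used next, by bond order is meant the Wiberg bond order in the IAO basis, by charge the IAO charge, at B3LYP-D3(BJ)/def2-SVP. The calculation gives an H7-H8 bond order of 0.61 at the transition state and a C5-C9 bond order of 0.41. As to progress around the ring, on average the four forming and breaking bonds stand at 66% of their change in bond order. The charges speak to the character of the two hydrogens: the calculation gives -0.11 e on H8 and 0.16 e on H7.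

The energies need a convention: the level is ωB97M-V/def2-TZVP//B3LYP-D3(BJ)/def2-SVP in the gas phase and the energies are given in electronic energy, unless something else is named; a barrier is counted from the minimum at the reactant end of the path. The calculation gives an 86.2 kcal/mol barrier in electronic energy above the minimum at the reactant end of the path at ωB97M-V/def2-TZVP//B3LYP-D3(BJ)/def2-SVP in the gas phase. The step ends at a reaction energy of 49.8 kcal/mol in electronic energy between the minima at the two ends of the path at ωB97M-V/def2-TZVP//B3LYP-D3(BJ)/def2-SVP in the gas phase.

The verdicts are taken item by item. On the energy, the blind forecast of 72.0 kcal/mol for the barrier in electronic energy above the minimum at the reactant end of the path at ωB97M-V/def2-TZVP//B3LYP-D3(BJ)/def2-SVP in the gas phase came out 14.2 kcal/mol too low. On the new bond, the blind forecast of 1.00 Å for H7-H8 at the transition state came out 0.11 Å too long, which counts as a hit. On the carbon-carbon bond, the forecast of 2.15 Å for C5-C9 came out 0.06 Å too long, which counts as a hit. On the place of the saddle point, the blind forecast that the transition state would be central does not hold: the saddle point is late.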